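`C[C:3](=O)[O:6]/[CH:4]=[C:7](/C1CCC1)[C:9](C)=[O:1]`

Start with the drawing. O6 carries the acetyl group, whose carbon is C3, and O6 is bonded to C4, a carbon with one hydrogen that is double-bonded to C7. C7 bears a cyclobutyl ring and C9. C9 bears a methyl group and the carbonyl oxygen O1. The whole thing as drawn: `C[C:3](=O)[O:6]/[CH:4]=[C:7](/C1CCC1)[C:9](C)=[O:1]>>C[C:3](=O)[O:1]/[C:9](C)=[C:7](/C1CCC1)[CH:4]=[O:6]`. The step drawn here, read from left to right, is a 1,5-shift of an acyl group between the two oxygens of an enol ester of a 1,3-dicarbonyl compound.

Bookkeeping: O1-C3 forms and O6-C3 breaks. C4-O6 rises to a double bond and C9-C7 rises to a double bond, while O1-C9 drops to a single bond and C7-C4 drops to a single bond. C4 ends as an aldehyde carbon.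

So what do I write down when someone asks for the barrier of this step? How high is the saddle point in bare electronic energy? Which way does each further term move it? And where does the path end?

Convention for these notes: unless something else is named, an energy here is an electronic energy at ωB97M-V/def2-TZVP on geometries from B3LYP-D3(BJ)/def2-SVP in the gas phase, and a barrier is counted from the reactant at its lowest located minimum. Electronic energy comes first: the calculation finds a 19.4 kcal/mol barrier in electronic energy above the reactant at its lowest located minimum at ωB97M-V/def2-TZVP//B3LYP-D3(BJ)/def2-SVP in the gas phase.

The next term is zero-point energy, and with it the step has an 18.7 kcal/mol barrier in electronic energy with zero-point energy above the reactant at its lowest located minimum at ωB97M-V/def2-TZVP//B3LYP-D3(BJ)/def2-SVP in the gas phase. Going from electronic energy to electronic energy with zero-point energy at B3LYP-D3(BJ)/def2-SVP in the gas phase moves the barrier, counted from the reactant at its lowest located minimum, by 0.7 kcal/mol, which counts as about the same. Thermal terms lead on to enthalpy, and here the saddle point carries an 18.1 kcal/mol barrier in enthalpy above the reactant at its lowest located minimum at ωB97M-V/def2-TZVP//B3LYP-D3(BJ)/def2-SVP in the gas phase. Going from electronic energy to enthalpy at B3LYP-D3(BJ)/def2-SVP in the gas phase lowers the barrier, counted from the reactant at its lowest located minimum, by 1.3 kcal/mol.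

Now free energy. The free energy of activation is the difference in Gibbs free energy between the transition state and the reactant, the quantity that enters the exponent of the rate expression. The harmonic treatment gives a 20.5 kcal/mol barrier in free energy (harmonic, 1 atm) above the reactant at its lowest located minimum at ωB97M-V/def2-TZVP//B3LYP-D3(BJ)/def2-SVP in the gas phase. Going from electronic energy to free energy (harmonic, 1 atm) at B3LYP-D3(BJ)/def2-SVP in the gas phase raises the barrier, counted from the reactant at its lowest located minimum, by 1.1 kcal/mol. The low modes are the next item: treated after Grimme, the step has a 19.7 kcal/mol barrier in free energy (low modes after Grimme, 1 atm) above the reactant at its lowest located minimum at ωB97M-V/def2-TZVP//B3LYP-D3(BJ)/def2-SVP in the gas phase. Going from electronic energy to free energy (low modes after Grimme, 1 atm) at B3LYP-D3(BJ)/def2-SVP in the gas phase moves the barrier, counted from the reactant at its lowest located minimum, by 0.3 kcal/mol, which counts as about the same.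

The last item is the standard state. Changed over, the harmonic treatment shows a 20.5 kcal/mol barrier in free energy (harmonic, 1 M) above the reactant at its lowest located minimum at ωB97M-V/def2-TZVP//B3LYP-D3(BJ)/def2-SVP in the gas phase, and the Grimme treatment shows a 19.7 kcal/mol barrier in free energy (low modes after Grimme, 1 M) above the reactant at its lowest located minimum at ωB97M-V/def2-TZVP//B3LYP-D3(BJ)/def2-SVP in the gas phase.

That leaves the far end of the path. The step has a reaction energy in electronic energy between the minima at the two ends of the path at B3LYP-D3(BJ)/def2-SVP in the gas phase that comes to 1.0 kcal/mol. It also has a reaction energy in electronic energy between the minima at the two ends of the path at ωB97M-V/def2-TZVP//B3LYP-D3(BJ)/def2-SVP in the gas phase that comes to 1.5 kcal/mol.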